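Set down as `N=[C:4]=[CH:9][C:2](=O)[CH3:8]>>[H]/N=[C:4](\[CH:9]=[C:2]=O)[CH3:8]`, the reaction prompts a first thought about its methyl group. The forecaster thought of a thermal shift of that methyl group from one carbon to another. As drawn, the methyl carbon C8 is bonded to the carbonyl carbon C2 of an acetyl group, and C2 is joined through C9 to the ketenimine carbon C4. In the product C8 stands on C4, C2 and C9 belong to a ketene, and C4 carries the nitrogen as an imine. So C8-C4 forms and C8-C2 breaks, while C2-C9 rises to a double bond and C9-C4 drops to a single bond.

The forecaster reasoned that the methyl group would travel along the backbone from C2 through C9 to C4 in a single migration. The forecaster pictured C8 bridging C2 and C4 in a four-membered arrangement. The forecaster judged alkyl groups to be poor migrators in such shifts. It reasoned that hydroxyl or amino groups could use their lone pairs on the in-plane orbitals of a cumulene. A methyl group would offer only its bond to carbon. The transition state should therefore hold a partly broken and a partly formed carbon-carbon bond with a strongly bent methyl. The forecaster thought that neither the acetyl end nor the ketenimine end would stabilise this arrangement well. The barrier was expected to pay for all of this.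

The forecaster assumed that both ends of the path would be acyl-type cumulenes of rather similar stability. It reasoned that the transition state should look symmetric with C8 roughly midway between the two carbons. The forecaster reasoned that the forming bond to the more electron-rich C4 would be marginally longer than the breaking bond to C2. The forecaster concluded that the transition state would be central.

The calculation begins with the path itself. It locates one transition state, with a single imaginary frequency of 763i cm-1. The path runs in one stage. The height of the climb is the next question. What follows is electronic energy at ωB97M-V/def2-TZVP on geometries from B3LYP-D3(BJ)/def2-SVP in the gas phase wherever nothing else is named, with each barrier counted from the minimum at the reactant end of the path. The climb comes out as a barrier in electronic energy above the minimum at the reactant end of the path at ωB97M-V/def2-TZVP//B3LYP-D3(BJ)/def2-SVP in the gas phase that comes to 64.4 kcal/mol. The blind forecast of 54.0 kcal/mol for the barrier in electronic energy above the minimum at the reactant end of the path at ωB97M-V/def2-TZVP//B3LYP-D3(BJ)/def2-SVP in the gas phase lies 10.4 kcal/mol under the calculated value. The step as a whole carries a reaction energy of -3.3 kcal/mol in electronic energy between the minima at the two ends of the path at ωB97M-V/def2-TZVP//B3LYP-D3(BJ)/def2-SVP in the gas phase.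

The geometry comes next, beginning with the new bond. The finished bond has C8-C4 measuring 1.51 Å at the product end of the path, set against C8-C4 measuring 2.05 Å at the transition state. The forecast of 2.12 Å for C8-C4 is 0.07 Å longer than the calculated value and counts as a hit. The bond that breaks has C8-C2 measuring 1.52 Å at the reactant end of the path, set against C8-C2 measuring 1.96 Å at the transition state. The forecast of 2.05 Å for C8-C2 is 0.09 Å longer than the calculated value and counts as a hit. Side by side, C8-C2 at the transition state, 1.96 Å, is shorter than C8-C4, 2.05 Å. As for the motion of the migrating carbon, of the stretching of the two forming and breaking bonds in the imaginary mode, C8-C4 makes up 52%, and of the stretching of the two forming and breaking bonds in the imaginary mode, C8-C2 makes up 48%.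

The electrons are the remaining matter. By bond order is meant the Wiberg bond order in the IAO basis, by charge the IAO charge, at B3LYP-D3(BJ)/def2-SVP. The migrating carbon links two partial bonds, with a C8-C4 bond order of 0.40 at the transition state beside a C8-C2 bond order of 0.45. The backbone carries a C2-C9 bond order of 1.35 and a C9-C4 bond order of 1.29. The migrating carbon appears as C8 with a charge of -0.44 e at the reactant end of the path and as C8 with a charge of -0.54 e at the transition state. The carbonyl carbon appears as C2 with a charge of 0.38 e at the reactant end of the path and as C2 with a charge of 0.42 e at the transition state.

How far each bond has come can be stated directly. C8-C4 has covered 39% of the way to its product bond order, and C8-C2 has covered 54% of the way to its product bond order. The two forming and breaking bonds have made 47% of their change in bond order on average, and the calculation adds a synchronicity of 0.84 at the transition state. On the look of the transition state as a whole, the blind forecast that the transition state would be central holds: the transition state is central.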